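The question is which bonds change in `C[c:4]1nc[cH:3][n:2][n:7]1.CS[C:1]#[CH:8]>>CS[c:1]1[c:4](C)nc[cH:3][cH:8]1.[N:2]#[N:7]`, what sits at the reacting atoms, how far and in which direction the computed barrier of this step shifts, and what margin goes with a further step of its class.

C4-C1 and C3-C8 have to be made, and C4-N7 and N2-C3 have to be broken. As drawn, from left to right, this step is a Diels-Alder reaction of a triazine or pyridazine with an alkyne in which dinitrogen leaves in the same kinetic step. From the saddle point the path followed at this level leads down to the aromatic ring and dinitrogen and passes the bicyclic adduct's geometry without stopping at a minimum.

The molecule `C[c:4]1nc[cH:3][n:2][n:7]1` is a six-membered ring with three nitrogens, in which N2 and N7 are neighbours and the third nitrogen carries no label. C4 bears a methyl group and is bonded to N7 and to the unlabelled nitrogen. C3 bears a hydrogen and is bonded to N2 and to the one unlabelled ring carbon. C4 and C3 stand opposite each other in the ring. The molecule `[CH:8]#[C:1]SC` is a terminal alkyne: C1 bears the sulfur of a methylsulfanyl group, and C8 bears a hydrogen. The product `CS[c:1]1[cH:8][cH:3]cn[c:4]1C` is a pyridine, with a ring made of C1, C4, the unlabelled nitrogen, the unlabelled carbon, C3 and C8. C1-C8, drawn triple in the alkyne, is a ring bond there. N2 and N7 leave as `[N:2]#[N:7]`, in which N7-N2 is drawn as a triple bond.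

As its zero a barrier has the separated molecules; the geometries are those optimised in the gas phase, and a solvent model enters by single-point energies on them; all barriers rest on electronic energies from B3LYP-D3(BJ)/def2-SVP. This step has a barrier of 19.5 kcal/mol in a conductor-like polarizable continuum model of acetonitrile and one of 20.1 kcal/mol in the SMD (solvation model based on density) continuum model of acetonitrile: the change of model shifts the barrier by +0.6 kcal/mol. With 208 steps of this class counted, a median shift of +0.9 kcal/mol is found, and a span of +0.4 kcal/mol to +1.4 kcal/mol for eight of ten; this step is one of the counted; it lies within that span. When a further step of the class is taken up, add 0.9 kcal/mol to the value in the conductor-like model of acetonitrile, and the result estimates that step's barrier in the SMD model of acetonitrile, in most cases within 0.5 kcal/mol, the span's greatest distance from the median; no error of a continuum model is in that margin, only the spread of the shift; more than half of the median shift is margin here (0.5 kcal/mol of 0.9 kcal/mol): the direction carries to a further step, the size much less so. On the present step 19.5 kcal/mol plus 0.9 kcal/mol comes out at 20.4 kcal/mol, and the calculation in the SMD model of acetonitrile has 20.1 kcal/mol, a distance of 0.3 kcal/mol, inside the margin; without the 0.9 kcal/mol of the rule the gap is 0.6 kcal/mol.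

How often such an estimate holds was counted on some computed cases of the class; for further cases it may hold less often.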